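`COC[C:8]1=[CH:9][C:6](=O)[C@H:5]1[Si](C)(C)C>>COC/[C:8]([CH:9]=[C:6]=O)=[CH:5]/[Si](C)(C)C`

`C[Si](C)(C)[C@H:5]1[C:6](=O)[CH:9]=[C:8]1C1OCCO1>>C[Si](C)(C)/[CH:5]=[C:8](/C1OCCO1)[CH:9]=[C:6]=O`

Each of the two reactions drawn here, read from left to right, is an electrocyclic ring opening of a cyclobutenone to a vinylketene.

Notes to self: the methoxymethyl member and the 1,3-dioxolan-2-yl member differ in one thing, the group on C8. In the methoxymethyl member, C8 carries a methylene whose oxygen bears a methyl. The 1,3-dioxolan-2-yl group is a saturated five-membered ring with two oxygens, attached through the carbon between them. The rest of the drawing is shared. Each reactant is a four-membered ring ketone with one double bond in the ring. Going round it: C5, C6, C9, C8. C6 is the carbonyl carbon, C8 and C9 are joined by the ring double bond, and C5 bears a hydrogen and a trimethylsilyl group. In both reactions, C6-C5 breaks and the ring opens. C6-C9 rises to a double bond, C8-C5 rises to a double bond, and C9-C8 drops to a single bond. So the changed group stands on a reacting atom: C8 is bonded to C5, one end of the broken bond, and to C9. Each product is an open chain. C6 is now the ketene carbon, double-bonded to its oxygen and to C9. C5 is an alkene carbon bearing the silyl group, double-bonded to C8, which still carries the varied group.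

A gap is called only where it is larger than 1.0 kcal/mol; the geometries come from the gas phase for both media; the numbers compared are electronic energies at B3LYP-D3(BJ)/def2-SVP; both members' barriers are counted from the reactant at its lowest located minimum. In the gas phase one finds a barrier of 21.7 kcal/mol for the methoxymethyl member and of 23.6 kcal/mol for the 1,3-dioxolan-2-yl member, a gap of 1.9 kcal/mol with the methoxymethyl member as the lower. In a conductor-like polarizable continuum model of toluene, the methoxymethyl member has a barrier of 22.2 kcal/mol and the 1,3-dioxolan-2-yl member one of 24.4 kcal/mol: the methoxymethyl member has the lower one, by 2.2 kcal/mol. The change from the gas phase to the conductor-like model of toluene moves the methoxymethyl member's barrier by +0.5 kcal/mol and the 1,3-dioxolan-2-yl member's by +0.8 kcal/mol: the gap (the 1,3-dioxolan-2-yl member's barrier less the methoxymethyl member's) goes from +1.9 kcal/mol to +2.2 kcal/mol and so moves by 0.3 kcal/mol. Over 350 counted pairs, made of 307 reactions of this class, the sizes of the moves have these medians: 0.8 kcal/mol for a barrier, 0.2 kcal/mol for a gap; for eight of ten gaps the move is 0.4 kcal/mol or less; the order that is called in the gas phase, in 237 pairs, stands in the conductor-like model of toluene in 224, is turned round in none and is too close to call in 13; this pair is one of those counted. Turning to a further pair of the class, the gap in the gas phase carries over to the conductor-like model of toluene as it is, within 0.4 kcal/mol in eight cases of ten; against a gap's 0.2 kcal/mol, a barrier's own median move is 0.8 kcal/mol: twice as much or more; these numbers are on the change of medium alone, not on how true the continuum model is. The gap of this pair moves by 0.3 kcal/mol, which lies within the 0.4 kcal/mol of eight in ten; the order of the two holds, with the methoxymethyl member the lower in the gas phase as in the conductor-like model of toluene.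

How often such an estimate holds was counted on some computed cases of the class; for further cases it may hold less often.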